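The 3-furyl member: `c1cc([C:7]([CH:10]=[C:8]=[O:9])=[O:1])co1.CS(=O)(=O)/[N:2]=[CH:3]/C>>CS(=O)(=O)[N:2]1[C:8](=[O:9])[CH:10]=[C:7](c2ccoc2)[O:1][C@H:3]1C`

The acetoxymethyl member: `CC(=O)OC[C:7](=[O:1])[CH:10]=[C:8]=[O:9].CS(=O)(=O)/[N:2]=[CH:3]/C>>CC(=O)OC[C:7]1=[CH:10][C:8](=[O:9])[N:2](S(C)(=O)=O)[C@@H:3](C)[O:1]1`

The pair shown is made of two reactions of a single class: from left to right as drawn, a [4+2] cycloaddition of an alpha-oxoketene with an imine to a 2,3-dihydro-1,3-oxazin-4-one each time.

One thing differs between the two drawings: the group on C7, a 3-furyl ring in the 3-furyl member and an acetoxymethyl group in the acetoxymethyl member. Reading the left-hand side of each: two molecules. One is the alpha-oxoketene. C7 is its carbonyl carbon, carrying O1, and C10 links C7 to the ketene end, C8 with O9. The other is the imine, the same in both: N2 is double-bonded to C3, with a methanesulfonyl group on N2 and a methyl group on C3.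

The right-hand side of each is one molecule with a six-membered ring. Going round it: O1, C7, C10, C8, N2, C3, back to O1.

Bond bookkeeping, the same for both members. Two bonds form: O1-C3 forms, and C8-N2 forms. O1-C7 drops to a single bond, C10-C8 drops to a single bond, and C3-N2 drops to a single bond. C7-C10 rises to a double bond.

Now the group. On the left it sits directly on the carbonyl carbon C7; on the right it sits on that same atom, by then a ring carbon between O1 and C10. So it is on an atom whose bonds change. In the 3-furyl member a ring carbon of the furan is the atom bonded to C7. In the acetoxymethyl member that atom is the methylene carbon, with the ester oxygen one atom further out. O1, one end of the new O1-C3 bond, is next to C7; C8, one end of the new C8-N2 bond, lies one atom beyond C10.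

The same structures, optimised at B3LYP-D3(BJ)/def2-SVP, are used for both kinds of energy, and the harmonic frequencies come from that level; only the kind of energy changes; level and medium stay B3LYP-D3(BJ)/def2-SVP and the gas phase; reaction energies are ranked with their signs, the more negative being the lower, and not ranked at 1.0 kcal/mol or less apart; for both members the reaction energy is taken between the separate, relaxed molecules of the two sides, right-hand side less left-hand side; in the free energies the temperature is 298.15 K and each molecule is an ideal gas at 1 atm; two molecules end as one in both reactions: translation and rotation are given up for vibration, a loss of entropy that the free energy counts and the electronic energy does not.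

For the reaction energy in electronic energy the calculation returns -40.4 kcal/mol for the 3-furyl member and -37.0 kcal/mol for the acetoxymethyl member: the 3-furyl member is lower in reaction energy by 3.4 kcal/mol.

The 3-furyl member's reaction energy in free energy amounts to -20.2 kcal/mol, the acetoxymethyl member's to -17.4 kcal/mol; the 3-furyl member's reaction energy is the lower of the two, by 2.8 kcal/mol.

The acetoxymethyl member's reaction energy less the 3-furyl member's equals the energy of an exchange on paper, in which the acetoxymethyl member's reaction runs forwards and the 3-furyl member's backwards.

As the kind of energy changes, the 3-furyl member's reaction energy shifts by +20.2 kcal/mol, the acetoxymethyl member's by +19.6 kcal/mol; the difference between the two changes by 0.6 kcal/mol, from +3.4 kcal/mol to +2.8 kcal/mol.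

For 40 pairs from 35 reactions of the class, this change of the kind of energy shifts a reaction energy by 20.2 kcal/mol and the difference within a pair by 0.4 kcal/mol, median sizes; in eight pairs out of ten the difference changes by at most 1.0 kcal/mol; 29 pairs can be ranked in electronic energy, and in free energy the ranking is unchanged in 26, reversed in none and lost, as too close, in 3; this pair is part of that count.

For one more pair from the class, no correction is applied: the difference in electronic energy is taken over in free energy, and eight times out of ten that misses by 1.0 kcal/mol or less; the ranking is kept in 26 of 29 ranked pairs; single reaction energies are shifted at least twice as much, 20.2 kcal/mol against 0.4 kcal/mol in the median; whether the harmonic treatment is right in itself, these counts do not say.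

For this pair the rule is off by 0.6 kcal/mol, a miss within the 1.0 kcal/mol that covers eight pairs in ten; and the 3-furyl member keeps the lower reaction energy from electronic energy to free energy.

How often such an estimate holds was counted on some computed cases of the class; for further cases it may hold less often.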